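Which groups stand on or next to the reacting atoms of `COC(=O)[C:8]1=[C:5](c2ccc(F)cc2)[N:2](C)[C:9](=[O:3])[C:4]1=[O:1]`? It is a five-membered ring of four carbons and one nitrogen. N2 carries a methyl group and lies between C5 and C9. C9 is a carbonyl carbon, doubly bonded to O3, and its neighbour C4 is a second one, doubly bonded to O1. C5 bears a phenyl ring with fluorine para to that link, C8 bears the methyl ester group, and C5 and C8 are joined by the ring's double bond.

The step as drawn is `COC(=O)[C:8]1=[C:5](c2ccc(F)cc2)[N:2](C)[C:9](=[O:3])[C:4]1=[O:1]>>COC(=O)[C:8](/[C:5](c1ccc(F)cc1)=[N:2]/C)=[C:4]=[O:1].[C-:9]#[O+:3]`.

The step drawn here, read from left to right, is a loss of carbon monoxide from a pyrrole-2,3-dione to an imidoylketene.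

What stands on the product side? There are two molecules: `COC(=O)[C:8](/[C:5](c1ccc(F)cc1)=[N:2]/C)=[C:4]=[O:1]`, in which the five-membered ring is gone, and `[C-:9]#[O+:3]`, carbon monoxide, made up of C9 and O3. C9 carries the formal negative charge there and O3 the formal positive one.

Which bonds are gone? N2-C9 breaks, and C9-C4 breaks.

Which bonds are new? No pair of atoms is bonded on the product side that was unbonded in the reactant; what is new lies in the bond orders. N2-C5 rises to a double bond. C8-C5 drops to a single bond. C4-C8 rises to a double bond, which gives C4 double bonds to both C8 and O1. C9-O3, double in the ring, is the triple bond of carbon monoxide.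

Each reaction energy is taken between the separate, relaxed molecules of the two sides; the geometries come from B3LYP-D3(BJ)/def2-SVP and stay the same at both levels; electronic energies in the gas phase are used throughout.

This step's reaction energy is 36.2 kcal/mol at B3LYP/def2-SVP and 40.3 kcal/mol at B3LYP-D3(BJ)/def2-SVP: a shift of +4.1 kcal/mol.

Over 226 counted steps of this class, the same change of level shifts the reaction energy by +3.9 kcal/mol in the median, by +3.4 kcal/mol to +4.2 kcal/mol in eight of ten; this step, one of those counted, lies inside that span.

On a further step of the class, add 3.9 kcal/mol to the value at B3LYP/def2-SVP, and the result estimates that step's reaction energy at B3LYP-D3(BJ)/def2-SVP, usually to within 0.5 kcal/mol (how far that span reaches from its median); it is the shift's spread that the margin measures: how near either level comes to the true value is another matter.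

This step by the rule: 36.2 kcal/mol plus 3.9 kcal/mol comes to 40.1 kcal/mol, where B3LYP-D3(BJ)/def2-SVP gives 40.3 kcal/mol; the difference, 0.2 kcal/mol, is inside the margin.

How often such an estimate holds was counted on some computed cases of the class; for further cases it may hold less often.

B3LYP-D3(BJ)/def2-SVP puts this step's reaction energy too high: on the same geometries ωB97M-V/def2-TZVP gives +29.1 kcal/mol.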